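`Fc1ccc([N:5]=[N+:7]=[N-:4])cc1.C/[CH:3]=[CH:1]/C=O`

Notes to self on the azide plus enal step. Two bonds have to be made: N5-C1 forms and N4-C3 forms. Nothing is marked as breaking.

The whole thing with labels: `Fc1ccc([N:5]=[N+:7]=[N-:4])cc1.C/[CH:3]=[CH:1]/C=O>>C[C@@H:3]1[N:4]=[N:7][N:5](c2ccc(F)cc2)[C@H:1]1C=O`. The azide is `Fc1ccc([N:5]=[N+:7]=[N-:4])cc1`. N5 carries the fluorophenyl ring, N7 is the middle nitrogen with the formal plus charge, N4 is the terminal nitrogen with the formal minus charge. The alkene partner is `C/[CH:3]=[CH:1]/C=O`. C1 carries the aldehyde group and C3 carries the methyl group. In the product `C[C@@H:3]1[N:4]=[N:7][N:5](c2ccc(F)cc2)[C@H:1]1C=O` the aryl-bearing nitrogen is joined to the aldehyde-bearing carbon, and the terminal nitrogen to the methyl-bearing carbon. C1-C3 drops to a single bond, and N5-N7 drops to a single bond as well. The formal charges on N7 and N4 are gone in the product as drawn.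

At the saddle point the reacting atoms N5, N7, N4, C3 and C1 form a ring of five atoms, and the aldehyde's carbonyl group is s-trans to the reacting C1-C3 double bond.

Convention for every energy below: the level is B3LYP-D3(BJ)/def2-SVP in the gas phase and the energies are given in electronic energy, unless something else is named; a barrier is counted from the separated molecules. The saddle point and the minima on both sides were optimised there; every other level is a single point on those geometries.

Questions I want answered. How high is the barrier at the geometry's own level? What does each of the other levels give for it? Which way does each shift go, and by how much? What does the dispersion term do?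

Barriers: on the geometries optimised at B3LYP-D3(BJ)/def2-SVP, the saddle point's and those of the minima on both sides, the barrier in electronic energy above the separated molecules in the gas phase comes to 13.6 kcal/mol at B3LYP-D3(BJ)/def2-SVP, 21.6 kcal/mol at B3LYP/def2-SVP, 16.8 kcal/mol at PBE0-D3(BJ)/def2-TZVP, 20.2 kcal/mol at ωB97M-V/def2-TZVP and 18.0 kcal/mol at ωB97X-D/def2-SVP.

Reaction energies, starting with the geometry's own level, where the calculation finds a -22.9 kcal/mol reaction energy in electronic energy between the separate, relaxed molecules of the two sides at B3LYP-D3(BJ)/def2-SVP in the gas phase. With the dispersion term left out it is a -15.2 kcal/mol reaction energy in electronic energy between the separate, relaxed molecules of the two sides at B3LYP/def2-SVP//B3LYP-D3(BJ)/def2-SVP in the gas phase. Next in the list is a -25.7 kcal/mol reaction energy in electronic energy between the separate, relaxed molecules of the two sides at PBE0-D3(BJ)/def2-TZVP//B3LYP-D3(BJ)/def2-SVP in the gas phase. Then comes a -26.7 kcal/mol reaction energy in electronic energy between the separate, relaxed molecules of the two sides at ωB97M-V/def2-TZVP//B3LYP-D3(BJ)/def2-SVP in the gas phase. The remaining single point has a -30.0 kcal/mol reaction energy in electronic energy between the separate, relaxed molecules of the two sides at ωB97X-D/def2-SVP//B3LYP-D3(BJ)/def2-SVP in the gas phase.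

Now the shifts of the barrier against the geometry's own level, same order. For the dispersion term, at B3LYP-D3(BJ)/def2-SVP, in electronic energy, the D3(BJ) dispersion term lowers the barrier, counted from the separated molecules, by 8.0 kcal/mol. Going from B3LYP-D3(BJ)/def2-SVP to PBE0-D3(BJ)/def2-TZVP//B3LYP-D3(BJ)/def2-SVP, in electronic energy in the gas phase, raises the barrier, counted from the separated molecules, by 3.2 kcal/mol. Going from B3LYP-D3(BJ)/def2-SVP to ωB97M-V/def2-TZVP//B3LYP-D3(BJ)/def2-SVP, in electronic energy in the gas phase, raises the barrier, counted from the separated molecules, by 6.6 kcal/mol. Going from B3LYP-D3(BJ)/def2-SVP to ωB97X-D/def2-SVP//B3LYP-D3(BJ)/def2-SVP, in electronic energy in the gas phase, raises the barrier, counted from the separated molecules, by 4.4 kcal/mol.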